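What sits on and next to the reacting atoms in `CN(C)c1cc[c:5]([CH-:4][O:1][CH2:2][CH:6]=[CH2:9])cc1>>CN(C)c1cc[c:5]([C@@H:4]([CH2:9][CH:6]=[CH2:2])[O-:1])cc1`? C4 is the carbon drawn with the negative charge. It bears one hydrogen and two further neighbours: the oxygen O1 and the aryl carbon C5. That aryl ring has a dimethylamino group para to C5. Beyond O1 stands an allyl group: O1 is bonded to the methylene carbon C2, C2 to C6, and C6 is joined by a double bond to the terminal carbon C9.

What is bonded to what on the product side? C4 still holds its hydrogen, O1 and C5, and its fourth bond goes to C9. O1 has C4 as its sole neighbour. The double bond now stands between C6 and C2, so C2 is the terminal carbon of the allyl group and C9 its methylene carbon.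

Which bonds change, then? C9-C4 forms and C2-O1 breaks. C6-C2 rises to a double bond and C9-C6 drops to a single bond in the same step. The allyl group has let go of O1 at C2 and is attached to C4 through C9, its other end.

How are these atoms arranged in the reactant? C4, O1, C2, C6 and C9 form a chain of five atoms, and the new bond joins the two ends of that chain. The carbon-oxygen bond at C4 is drawn single on both sides, and so is the link from C4 to C5.

Where does the formal charge stand? On both sides the species carries one negative charge. It is drawn on the carbon C4 in the reactant and on the oxygen O1 in the product. The aryl ring and the dimethylamino group are drawn alike on both sides.

What is new at C4? In the product it bears four different groups: the hydrogen, O1, C5 and C9. C4 is therefore a stereocentre, and the product is drawn with one configuration.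

How high is the barrier of this step?

Energies are electronic, at B3LYP-D3(BJ)/def2-SVP; the barrier is counted from the minimum at the reactant end of the path; each number in a solvent rests on single points at the gas-phase geometries and is set against the gas phase; 0.5 kcal/mol or less counts as about the same.

The calculation gives this step a barrier of 3.6 kcal/mol in the gas phase.

Acetonitrile raises the barrier by 1.3 kcal/mol in the conductor-like model and raises it by 2.1 kcal/mol in SMD.

Toluene raises the barrier by 0.6 kcal/mol in the conductor-like model and raises it by 0.8 kcal/mol in SMD.

In the conductor-like model the barrier comes out 0.7 kcal/mol higher in acetonitrile than in toluene.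

Charges are IAO charges.

The labelled atoms are the carbanion carbon C4, its aryl neighbour C5, the oxygen O1 and the allyl carbons C2, C6 and C9; at them C9-C4 forms, C2-O1 breaks, C6-C2 rises to a double bond and C9-C6 drops to a single bond.

Signs aside, the labelled atoms bear 0.11 e more charge at the transition state than at the reactant end of the path.

Take the 2,962 steps computed alike whose labelled atoms bear over 0.10 e more charge, signs aside, at the transition state: in every 100 of them acetonitrile in the conductor-like model lowers the barrier in 71, leaves it about the same in 20 and raises it in 9; this step is among the 9 with the higher barrier; in SMD acetonitrile raises this step's barrier.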